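Look at the step as drawn, `[CH:8]#[N+:4][CH2-:9].Clc1ccccc1C[C:1]#[CH:2]>>Clc1ccccc1C[C:1]1=[CH:2][CH:8]=[N:4][CH2:9]1`, and name the bonds you have to make. Which are they? C8-C2 and C9-C1: two new bonds, and nothing breaks. What else can you read off the drawing? C2-C1 drops to a double bond, and so does C8-N4. In the first molecule, N4 carries the positive charge and C9, a methylene end, carries the negative one, while C8 bears one hydrogen. In the second molecule, C2 bears a hydrogen and C1 bears the methylene group that leads to the chlorinated benzene ring. On the right of the arrow, C1, C2, C8, N4 and C9 make up a five-membered ring, and the formal charges are gone.

The step drawn here, read from left to right, is a 1,3-dipolar cycloaddition of a nitrile ylide to an alkyne.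

Now, where do your energies come from? The saddle point and the minima on both sides were optimised at B3LYP-D3(BJ)/def2-SVP in the gas phase, and each other level you meet here is a single point on those geometries. Two questions are open. How high is the barrier at each level? And how far does the number differ from one level to another? Before you answer, fix the convention: read every energy as electronic energy at B3LYP-D3(BJ)/def2-SVP in the gas phase unless the sentence names something else, and every barrier as measured from the separated molecules.

How high, then? The calculation arrives at a barrier of 6.7 kcal/mol at B3LYP-D3(BJ)/def2-SVP in the gas phase, in electronic energy, above the separated molecules. Keep those structures and take the single points by name. Next comes a barrier of 13.8 kcal/mol at B3LYP/def2-SVP//B3LYP-D3(BJ)/def2-SVP in the gas phase, in electronic energy, above the separated molecules. Last comes a barrier of 11.2 kcal/mol at ωB97X-D/def2-TZVP//B3LYP-D3(BJ)/def2-SVP in the gas phase, in electronic energy, above the separated molecules.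

What about the two ends of the step? For the relaxed molecules on each side you get a -93.5 kcal/mol reaction energy at B3LYP-D3(BJ)/def2-SVP in the gas phase, in electronic energy, between the separate, relaxed molecules of the two sides. The first single point brings a -86.9 kcal/mol reaction energy at B3LYP/def2-SVP//B3LYP-D3(BJ)/def2-SVP in the gas phase, in electronic energy, between the separate, relaxed molecules of the two sides. The second brings a -95.4 kcal/mol reaction energy at ωB97X-D/def2-TZVP//B3LYP-D3(BJ)/def2-SVP in the gas phase, in electronic energy, between the separate, relaxed molecules of the two sides.

And how far does each single point stand from the geometry's own level? Take the barriers in the same order. Set against B3LYP-D3(BJ)/def2-SVP, B3LYP/def2-SVP//B3LYP-D3(BJ)/def2-SVP raises the barrier, counted from the separated molecules, by 7.1 kcal/mol, both in electronic energy in the gas phase. Now turn to the other single point. Set against B3LYP-D3(BJ)/def2-SVP, ωB97X-D/def2-TZVP//B3LYP-D3(BJ)/def2-SVP raises the barrier, counted from the separated molecules, by 4.5 kcal/mol, both in electronic energy in the gas phase.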